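Start with the groups on the reacting atoms, and keep the reaction as drawn in front of you: `C/[CH:3]=[N+:1](/C)[O-:4].FC(F)(F)[C:7]#[CH:9]>>C[C@H:3]1[N:1](C)[O:4][C:7](C(F)(F)F)=[CH:9]1`. As drawn, from left to right, this step is a 1,3-dipolar cycloaddition of a nitrone to an alkyne.

What do you see at the nitrone? C3 carries a methyl group and one hydrogen, and it is doubly bonded to N1. N1 carries a methyl group of its own and the formal positive charge. Its remaining neighbour is O4, which holds the formal negative charge.

And the alkyne? C7 and C9 are joined by a triple bond. C7 carries the trifluoromethyl group and C9 carries one hydrogen, so this is a terminal alkyne.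

Which end meets which? As drawn, the new bond C3-C9 joins the methyl-bearing carbon of the nitrone to the hydrogen-bearing carbon of the alkyne. The new bond O4-C7 joins the oxygen to the carbon with the trifluoromethyl group. Those are the two bonds that form. C3-N1 drops to a single bond, and C9-C7 drops from a triple to a double bond. At the saddle point the reacting atoms form a ring of five atoms.

What is new in the product? It has a five-membered ring made of C3, N1, O4, C7 and C9, and the formal charges on N1 and O4 are gone. C3 is now a stereocentre as drawn, and the double bond of the ring lies between C7 and C9, with the trifluoromethyl group on C7.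

Electronic energies in the gas phase, barriers from the separated molecules; both levels on geometries from B3LYP-D3(BJ)/def2-SVP. From B3LYP-D3(BJ)/def2-SVP to B3LYP-D3(BJ)/def2-TZVP this step's barrier goes from 5.0 kcal/mol to 10.1 kcal/mol: by +5.1 kcal/mol. Eight of ten of the 194 steps of its class computed alike show a move between +3.8 kcal/mol and +5.4 kcal/mol, with a median of +4.6 kcal/mol: this step lies inside that span. Add the class's median to a barrier at B3LYP-D3(BJ)/def2-SVP: in eight of ten or more of these steps the sum lay within 0.8 kcal/mol of the barrier at B3LYP-D3(BJ)/def2-TZVP; on a next step of the class allow for as much. On this step itself 5.0 kcal/mol with the median added gives 9.6 kcal/mol, 0.5 kcal/mol from the 10.1 kcal/mol at B3LYP-D3(BJ)/def2-TZVP: within that allowance; without the median added the miss is 5.1 kcal/mol; this step is itself among the 194 steps counted.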